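The forecaster saw two structures on the page, the bonds that change, the level and the medium, and nothing from the calculation: no energy, no length, no charge. That is about what a chemist has when sketching a reaction on the back of an envelope.

Partner A is `O=[C:1]=[CH:9]Br`, which bears C1 and C9, and partner B is `COC(=O)[CH:8]=[O:6]`, which bears O6 and C8. In partner A, C1 is bonded to an oxygen and to C9, and C9 carries the bromine. In partner B, C8 is the aldehyde carbon, bonded to O6 and to the ester group. C9-C8 forms and C1-O6 forms, while C9-C1 drops to a single bond and C8-O6 drops to a single bond. The product is drawn with a four-membered ring holding one ring oxygen, with the bromine and the ester group on neighbouring ring carbons.

The forecaster reasoned that this was a ketene adding across an aldehyde carbonyl. It reasoned that C1 would be the electrophilic centre and that the bromine would make it still poorer in electrons. The forecaster expected O6 to be the nucleophilic end of the aldehyde, so O6 should reach C1 first. It thought the ring would close through C9-C8 only afterwards, with much of that motion coming past the barrier. The forecaster thought the ester group would pull electron density off O6, which should raise the barrier somewhat. It reasoned that the same group should also make C8 more electrophilic toward C9. From these effects the forecaster guessed a figure for the barrier. The forecaster expected C1-O6 to be already well on at the transition state and C9-C8 to be still long, and it put a length on each. The forecaster concluded that the transition state would be central overall, since C1-O6 should have come a good way, C9-C8 should have hardly started, and the reaction should release energy.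

Now the calculation. On the energies, what follows is electronic energy with zero-point energy at ωB97M-V/def2-TZVP on geometries from B3LYP-D3(BJ)/def2-SVP in the gas phase wherever nothing else is named, with each barrier counted from the separated molecules. The path runs in one stage. Ring closure comes with a reaction energy in electronic energy with zero-point energy between the separate, relaxed molecules of the two sides at ωB97M-V/def2-TZVP//B3LYP-D3(BJ)/def2-SVP in the gas phase that comes to -34.5 kcal/mol.

How high is the climb on the way there? The bill for getting the partners into position comes first. The electronic distortion energy of partner B at B3LYP-D3(BJ)/def2-SVP in the gas phase, 4.7 kcal/mol, is smaller than that of partner A, 16.9 kcal/mol. The 16.9 kcal/mol of electronic energy to distort partner A, the 4.7 kcal/mol of electronic energy to distort partner B and the electronic interaction energy of -8.8 kcal/mol between them add up to the barrier of 12.8 kcal/mol in electronic energy above the separated molecules at B3LYP-D3(BJ)/def2-SVP in the gas phase. The reference figure for this step is a barrier of 19.5 kcal/mol in electronic energy with zero-point energy above the separated molecules at ωB97M-V/def2-TZVP//B3LYP-D3(BJ)/def2-SVP in the gas phase. The blind forecast of 22.0 kcal/mol for the barrier in electronic energy with zero-point energy above the separated molecules at ωB97M-V/def2-TZVP//B3LYP-D3(BJ)/def2-SVP in the gas phase lies 2.5 kcal/mol over the calculated value.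

How far apart are the ring atoms at the top of that climb? On the carbon side the target is C9-C8 at 1.54 Å at the product end of the path. The optimised structure has C9-C8 at 2.29 Å at the transition state. The forecast of 2.45 Å for C9-C8 is 0.16 Å longer than the calculated value. On the oxygen side the target is C1-O6 at 1.37 Å at the product end of the path. The computed geometry has C1-O6 at 1.85 Å at the transition state. The forecast of 1.75 Å for C1-O6 is 0.10 Å shorter than the calculated value and counts as a hit.

Distances are only one way to judge a half-made ring, and electrons give another. By bond order is meant the Wiberg bond order in the IAO basis, by charge the IAO charge, at B3LYP-D3(BJ)/def2-SVP. On the orbitals of the two partners, the gap from the HOMO of partner A to the LUMO of partner B at B3LYP-D3(BJ)/def2-SVP, 4.0 eV, is smaller than the gap from the HOMO of partner B to the LUMO of partner A at B3LYP-D3(BJ)/def2-SVP, 5.1 eV. Charge moves across as well: partner A has given up 0.06 e of charge at the transition state, and partner B has taken up 0.06 e of charge at the transition state.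

What remains is how far the bonding has gone. The forming bonds stand at a C9-C8 bond order of 0.29 at the transition state and a C1-O6 bond order of 0.37. Beside these stand a C9-C1 bond order of 1.35 and a C8-O6 bond order of 1.46. Measured against the finished ring, C9-C8 has covered 30% of the way to its product bond order, and C1-O6 has covered 36% of the way to its product bond order. The structure carries a synchronicity of 0.91 at the transition state. The two forming bonds have made 33% of their change in bond order on average at the transition state. The blind forecast that the transition state would be central does not hold: the transition state is early.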